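`C[N@@+:9](c1ccccc1)([CH2:6][C:1]#[CH:7])[O-:8]`

What happens to the barrier and to the transition state of this rearrangement when the phenyl group on N9 is exchanged for a benzyl group?

Both reactions share one reacting core, written out for the phenyl member: `C[N@@+:9](c1ccccc1)([CH2:6][C:1]#[CH:7])[O-:8]>>C[N:9](c1ccccc1)[O:8][CH:7]=[C:1]=[CH2:6]`. In each, N9 carries a methyl group, the oxygen O8 and the methylene carbon C6, and C6 leads through C1 to C7, the end of a triple bond. C7-O8 forms and C6-N9 breaks in the same step, and C1-C6 rises to a double bond. O8 stays on N9 and becomes the link between N9 and C7, and the product ends in a chain of C7, C1 and C6 joined by two double bonds.

The one change is the remaining substituent on N9. In the phenyl member the ring is bonded to N9 directly; in the benzyl partner, `[CH:7]#[C:1][CH2:6][N@@+:9](C)([O-:8])Cc1ccccc1`, a methylene carbon stands between N9 and the ring. The change sits on an atom of the breaking bond C6-N9, and C7-O8 has one end, O8, bonded to that same atom. How high is the barrier in each member? What differs at the transition state at C6-N9, and what at C7-O8?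

For the energies, unless something else is named, barriers are counted from the reactant at its lowest located minimum and given in electronic energy, in the gas phase, at ωB97M-V/def2-TZVP//B3LYP-D3(BJ)/def2-SVP. From the phenyl member to the benzyl member the barrier in electronic energy above the reactant at its lowest located minimum at ωB97M-V/def2-TZVP//B3LYP-D3(BJ)/def2-SVP in the gas phase goes up by 3.4 kcal/mol, from 22.6 kcal/mol to 26.0 kcal/mol.

Now the transition states. The group stands on N9. The bond to ask about next is C6-N9. Bond orders are Wiberg bond orders in the IAO basis, at B3LYP-D3(BJ)/def2-SVP. For this breaking bond, the share of its change in bond order that C6-N9 has made at the transition state of the phenyl member, 52%, and that at the transition state of the benzyl member, 49%, are about the same. As a distance, C6-N9 at the transition state of the benzyl member, 2.02 Å, is shorter than that bond at the transition state of the phenyl member, 2.07 Å.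

Then comes C7-O8, the bond that O8 makes to the end of the triple bond. Here the share of its change in bond order that C7-O8 has made at the transition state of the phenyl member, 13%, is smaller than that at the transition state of the benzyl member, 23%. In the optimised structures, C7-O8 at the transition state of the benzyl member, 2.21 Å, is shorter than that bond at the transition state of the phenyl member, 2.59 Å.

How do the two bonds stand against each other within one member? At the transition state of the phenyl member, C7-O8 is less advanced than C6-N9, and C6-N9 is further along than C7-O8 at the transition state of the benzyl member. On the position along the path, the transition state is early in both members.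

Where does the step end? It ends at the product, `C=C=CON(C)c1ccccc1` for the phenyl member and `C=C=CON(C)Cc1ccccc1` for the benzyl member. In the calculation, the reaction energy in electronic energy between the reactant and the product, each at its lowest located minimum at ωB97M-V/def2-TZVP//B3LYP-D3(BJ)/def2-SVP in the gas phase for the benzyl member, -11.7 kcal/mol, is higher than that for the phenyl member, -18.3 kcal/mol.

Does the C7-O8 distance at the transition state go along with the barrier in this pair?

In this pair the lower barrier in electronic energy above the reactant at its lowest located minimum at ωB97M-V/def2-TZVP//B3LYP-D3(BJ)/def2-SVP in the gas phase goes with the longer C7-O8 distance at the transition state.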